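The starting molecule `CS[C:8](=[S:2])[O:1][CH2:7][CH2:4]CCl` carries a dithiocarbonate unit: C8 is doubly bonded to S2, singly bonded to O1 and to a methylthio group. O1 is joined to the methylene carbon C7, and C7 to C4, which bears H4 and a chloromethyl group. Counting from S2 through C8, O1, C7 and C4 to H4 gives six atoms, and these make up the ring of six atoms at the transition state.

Which bonds must change to reach `CS[C:8](=[O:1])[SH:2]` and `[CH2:7]=[CH:4]CCl`? H4-S2 forms, while H4-C4 breaks and C7-O1 breaks. C4-C7 rises to a double bond, O1-C8 rises to a double bond, and C8-S2 drops to a single bond.

How high should the climb be, judged from the structures alone? The forecaster reasoned that the large, polarizable sulfur would pick up the hydrogen comparatively easily. It thought the main cost would be the stretching of the carbon-oxygen and carbon-hydrogen bonds. The chloromethyl group was expected to leave the barrier close to that of an unsubstituted primary analogue, perhaps slightly above it.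

What of the reaction energy? The forecaster argued that the exchange of the thiocarbonyl for a carbonyl group would be the decisive gain, and that it would outweigh the cost of making the alkene.

A convention comes before any value: energies are given in electronic energy at ωB97M-V/def2-TZVP//B3LYP-D3(BJ)/def2-SVP in the gas phase, unless something else is named, and a barrier is counted from the reactant at its lowest located minimum. For the saddle point the calculation finds a 45.5 kcal/mol barrier in electronic energy above the reactant at its lowest located minimum at ωB97M-V/def2-TZVP//B3LYP-D3(BJ)/def2-SVP in the gas phase. On this height, the blind forecast of 37.0 kcal/mol for the barrier in electronic energy above the reactant at its lowest located minimum at ωB97M-V/def2-TZVP//B3LYP-D3(BJ)/def2-SVP in the gas phase came out 8.5 kcal/mol too low.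

Between the two sides lies a 13.6 kcal/mol reaction energy in electronic energy between the separate, relaxed molecules of the two sides at ωB97M-V/def2-TZVP//B3LYP-D3(BJ)/def2-SVP in the gas phase. The blind forecast of -4.0 kcal/mol for the reaction energy in electronic energy between the separate, relaxed molecules of the two sides at ωB97M-V/def2-TZVP//B3LYP-D3(BJ)/def2-SVP in the gas phase came out 17.6 kcal/mol too low.

What does the kind of energy do to the barrier? With vibrations in their ground state included, going from electronic energy to electronic energy with zero-point energy at B3LYP-D3(BJ)/def2-SVP in the gas phase lowers the barrier, counted from the reactant at its lowest located minimum, by 5.3 kcal/mol. The next kind yields a 40.5 kcal/mol barrier in enthalpy above the reactant at its lowest located minimum at ωB97M-V/def2-TZVP//B3LYP-D3(BJ)/def2-SVP in the gas phase.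

The free energy of activation is the free-energy difference between the saddle point and the reactant, built from the electronic energy and the thermal and entropic terms of the vibrations, rotations and translations at a chosen temperature and standard state. Here it amounts to a 39.5 kcal/mol barrier in free energy (harmonic, 1 atm) above the reactant at its lowest located minimum at ωB97M-V/def2-TZVP//B3LYP-D3(BJ)/def2-SVP in the gas phase. Treating the low modes differently leads to a 39.7 kcal/mol barrier in free energy (low modes after Grimme, 1 atm) above the reactant at its lowest located minimum at ωB97M-V/def2-TZVP//B3LYP-D3(BJ)/def2-SVP in the gas phase. With the other standard state one obtains a 39.5 kcal/mol barrier in free energy (harmonic, 1 M) above the reactant at its lowest located minimum at ωB97M-V/def2-TZVP//B3LYP-D3(BJ)/def2-SVP in the gas phase.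

What do other levels give for the same geometries? Side by side, with the saddle point and the minima on both sides kept as optimised at B3LYP-D3(BJ)/def2-SVP, the barrier in electronic energy above the reactant at its lowest located minimum in the gas phase comes to 40.8 kcal/mol at B3LYP-D3(BJ)/def2-SVP, 38.0 kcal/mol at B3LYP-D3(BJ)/def2-TZVP, 46.9 kcal/mol at M06-2X/6-311+G(d,p), 40.8 kcal/mol at PBE0-D3(BJ)/def2-TZVP and 45.5 kcal/mol at ωB97M-V/def2-TZVP. As shifts, set against B3LYP-D3(BJ)/def2-SVP, B3LYP-D3(BJ)/def2-TZVP//B3LYP-D3(BJ)/def2-SVP lowers the barrier, counted from the reactant at its lowest located minimum, by 2.9 kcal/mol, both in electronic energy in the gas phase, whereas set against B3LYP-D3(BJ)/def2-SVP, M06-2X/6-311+G(d,p)//B3LYP-D3(BJ)/def2-SVP raises the barrier, counted from the reactant at its lowest located minimum, by 6.1 kcal/mol, both in electronic energy in the gas phase. Finally, set against B3LYP-D3(BJ)/def2-SVP, PBE0-D3(BJ)/def2-TZVP//B3LYP-D3(BJ)/def2-SVP moves the barrier, counted from the reactant at its lowest located minimum, by 0.0 kcal/mol, which counts as about the same, both in electronic energy in the gas phase.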